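In the ester `CC(=O)[C@H:1]([O:2][C:4](C)=[O:3])[CH2:8]c1ccccc1`, C1 carries an acetyl group, the ester oxygen O2 and C8, and it is a stereocentre as drawn. C8 is a methylene carbon bearing the phenyl ring, and H8 is one of its two hydrogens. O2 is bonded to C4, the carbonyl carbon of the acetate group, and C4 also bears a methyl group and the carbonyl oxygen O3. The step as drawn is `CC(=O)[C@H:1]([O:2][C:4](C)=[O:3])[CH2:8]c1ccccc1>>C[C:4]([OH:3])=[O:2].CC(=O)/[CH:1]=[CH:8]\c1ccccc1`. The step drawn here, read from left to right, is an ester pyrolysis (syn elimination of an acid from a carboxylic or carbonic ester).

One molecule stands on the left and two on the right. The smaller product is acetic acid, `C[C:4](=[O:2])[OH:3]`, which contains C4, O2, O3 and H8. The other product is the enone `CC(=O)/[CH:1]=[CH:8]\c1ccccc1`, in which C1 bears the acetyl group and C8 bears the phenyl ring, with these two groups cis across the alkene as drawn. H8 passes from C8 to O3: the H8-O3 bond is new on the product side, and the H8-C8 bond is gone. C1-O2 breaks, which separates the acetate unit from the four-carbon chain. C8-C1 rises to a double bond. In the acid, O2-C4 rises to a double bond and C4-O3 drops to a single bond, making O2 the carbonyl oxygen and O3 the hydroxyl oxygen. C1 is an alkene carbon in the enone. At the transition state, H8, O3, C4, O2, C1 and C8 form a ring of six atoms.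

Electronic energies in the gas phase are used throughout; the two levels differ in how the energy is computed, not in the structures: the geometries are those of B3LYP-D3(BJ)/def2-SVP; each reaction energy is taken between the separate, relaxed molecules of the two sides. The reaction energy of this step is 17.9 kcal/mol at B3LYP-D3(BJ)/def2-SVP, 19.7 kcal/mol at ωB97M-V/def2-TZVP; that is a shift of +1.8 kcal/mol. Over 220 counted steps of this class, the shift has its median at -2.0 kcal/mol; -3.3 kcal/mol to -0.9 kcal/mol holds eight of ten; among those counted, this step lies over that span. On a further step of the class, take 2.0 kcal/mol off its reaction energy at B3LYP-D3(BJ)/def2-SVP to estimate the one at ωB97M-V/def2-TZVP, with a margin of 1.3 kcal/mol, that span's farthest reach from its median; that margin is on the change of level alone. This step by the rule: 17.9 kcal/mol less 2.0 kcal/mol comes to 15.9 kcal/mol; the value computed at ωB97M-V/def2-TZVP is 19.7 kcal/mol; the difference, 3.8 kcal/mol, is outside the margin.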